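`O=[C:3]1[CH2:9][C@:6](c2ccccc2)(C2CCC2)[O:4]1`

Start with the bonds that have to be broken and made, and read C9-C6 and O4-C3 off the step as you see it drawn: `O=[C:3]1[CH2:9][C@:6](c2ccccc2)(C2CCC2)[O:4]1>>O=[C:3]=[CH2:9].c1ccc([C:6](C2CCC2)=[O:4])cc1`.

As drawn, from left to right, this step is a [2+2] cycloreversion of a beta-lactone to a ketene and a carbonyl compound.

What do you have on the left? The reactant is one molecule, `O=[C:3]1[CH2:9][C@:6](c2ccccc2)(C2CCC2)[O:4]1`, built on a four-membered ring of three carbons and one oxygen. C3 is the carbonyl carbon of the lactone, with a doubly bonded oxygen outside the ring. C9 is a methylene carbon between C3 and C6. C6 carries a phenyl group and a cyclobutyl group, and it is the stereocentre of the reactant. O4 is the ring oxygen, joined to both C6 and C3.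

What do you have on the right? There are two molecules. The ketene `[CH2:9]=[C:3]=O` contains C9 and C3, along with the oxygen that C3 carried in the lactone. The ketone `[O:4]=[C:6](c1ccccc1)C1CCC1` contains C6 and O4, and its carbonyl carbon C6 carries the phenyl and cyclobutyl groups. C6 is no stereocentre on this side.

Which bonds are gone? C9-C6 breaks, and O4-C3 breaks. With these two bonds gone, the ring is open at two places, and each product takes one pair of neighbouring ring atoms.

Which bonds are new? Look for two atoms joined on the right and unjoined on the left, and you find no such pair. What you do find is a change within each pair: C9-C3 rises to a double bond, and C6-O4 rises to a double bond. C3 now has a double bond on each side, one to C9 and one to its oxygen.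

Both levels are run on one set of geometries, from B3LYP-D3(BJ)/def2-SVP; the comparison is of electronic energies in the gas phase; a reaction energy is the difference between the separate, relaxed molecules of the two sides.

This step's reaction energy is 20.3 kcal/mol at B3LYP/def2-SVP and 26.6 kcal/mol at B3LYP-D3(BJ)/def2-SVP: a shift of +6.3 kcal/mol.

Over 167 counted steps of this class, the same change of level shifts the reaction energy by +5.4 kcal/mol in the median, by +3.8 kcal/mol to +6.6 kcal/mol in eight of ten; this step is among those counted and lies inside that span.

With a further step of this class in hand, add 5.4 kcal/mol to its reaction energy at B3LYP/def2-SVP to estimate the one at B3LYP-D3(BJ)/def2-SVP, allowing 1.6 kcal/mol, as far as that span reaches from the median; the margin is on the shift between the two levels alone, not on how accurate either level is.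

Worked on this step, 20.3 kcal/mol plus 5.4 kcal/mol makes 25.7 kcal/mol; the value computed at B3LYP-D3(BJ)/def2-SVP is 26.6 kcal/mol; 0.9 kcal/mol apart, inside the margin.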